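Start with what sits on the reacting carbons. In the diene `[CH2:6]=[CH:3]/[CH:8]=[CH:4]/Br` the bromine is on C4, one end of the four-carbon chain, and the other end, C6, is a plain methylene. Between them lie C8 and C3, each with one hydrogen. In the alkene partner `[CH2:7]=[CH:9]C(=O)OC` the methyl ester group hangs on C9, and C7 is the unsubstituted methylene end.

The product `COC(=O)[C@@H:9]1[CH2:6][CH:3]=[CH:8][C@@H:4](Br)[CH2:7]1` is a six-membered carbon ring, and its connections say how the two pieces met. C6-C9 forms, joining the free end of the diene to the ester-bearing carbon. C4-C7 forms, joining the bromine-bearing carbon to the methylene of the acrylate. C3-C8 rises to a double bond. C6-C3, C8-C4 and C9-C7 each drop to a single bond. In the ring as drawn, two carbons become stereocentres: C9 and C4.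

At the saddle point the six reacting atoms form a ring; the diene is s-cis there and the approach is exo. That structure, and the minima on both sides of it, were optimised at B3LYP-D3(BJ)/def2-SVP, and the other levels only re-evaluate the energy on those structures.

For someone planning around a number like this, the practical questions are plain. How high is the barrier at the geometry's own level? What do the other two levels give for the same step? How many kilocalories lie between the answers?

A word on bookkeeping: barriers are counted from the separated molecules; unless something else is named they are given in electronic energy, in the gas phase, at B3LYP-D3(BJ)/def2-SVP.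

As for the climb itself, keeping the structures of the saddle point and of the minima on both sides as B3LYP-D3(BJ)/def2-SVP gave them, the barrier in electronic energy above the separated molecules in the gas phase is 10.9 kcal/mol at B3LYP-D3(BJ)/def2-SVP, 14.4 kcal/mol at B3LYP-D3(BJ)/def2-TZVP and 13.1 kcal/mol at M06-2X/6-31G(d).

The release of energy on ring closure comes with a wider spread of answers. The geometry's own level yields a reaction energy of -49.2 kcal/mol in electronic energy between the separate, relaxed molecules of the two sides at B3LYP-D3(BJ)/def2-SVP in the gas phase. With the next level in line one finds a reaction energy of -41.9 kcal/mol in electronic energy between the separate, relaxed molecules of the two sides at B3LYP-D3(BJ)/def2-TZVP//B3LYP-D3(BJ)/def2-SVP in the gas phase. The third level returns a reaction energy of -54.1 kcal/mol in electronic energy between the separate, relaxed molecules of the two sides at M06-2X/6-31G(d)//B3LYP-D3(BJ)/def2-SVP in the gas phase.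

Now the differences in the barrier, level by level. Going from B3LYP-D3(BJ)/def2-SVP to B3LYP-D3(BJ)/def2-TZVP//B3LYP-D3(BJ)/def2-SVP, in electronic energy in the gas phase, raises the barrier, counted from the separated molecules, by 3.5 kcal/mol. Going from B3LYP-D3(BJ)/def2-SVP to M06-2X/6-31G(d)//B3LYP-D3(BJ)/def2-SVP, in electronic energy in the gas phase, raises the barrier, counted from the separated molecules, by 2.2 kcal/mol.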